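Start with the groups, as you can read them off the reaction as drawn, `FC(F)(F)[C:9]#[N+:1][S-:7].CC(=O)[C:4]#[CH:8]>>CC(=O)[c:4]1[c:9](C(F)(F)F)[n:1][s:7][cH:8]1`: a trifluoromethyl group sits on C9, and an acetyl group sits on C4. As drawn, from left to right, this step is a 1,3-dipolar cycloaddition of a nitrile sulfide to an alkyne.

What does each molecule bring? On the left stands `FC(F)(F)[C:9]#[N+:1][S-:7]`, a chain of three atoms, C9, N1 and S7. C9 is joined to N1 by a triple bond; N1 bears a formal positive charge, and S7, at the end of the chain, bears a formal negative charge. Apart from N1, the only neighbour of C9 is the carbon of the trifluoromethyl group. The other molecule is `[CH:8]#[C:4]C(C)=O`, a terminal alkyne in which C4 and C8 share the triple bond. C4 carries the acetyl group, attached through its carbonyl carbon, and C8 carries a hydrogen atom.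

Which ends meet? Read the labels: C9-C4 forms, a new carbon-carbon bond between the two carbons that hold the substituents. S7-C8 forms, a new bond from sulfur to the hydrogen-bearing end of the alkyne. So two bonds form, and none breaks as drawn.

And the two triple bonds? C9-N1 and C4-C8 are both drawn triple on the left, and on the right each stands as a bond of the new ring. That ring, in `CC(=O)[c:4]1[cH:8][s:7][n:1][c:9]1C(F)(F)F`, is five-membered and holds C4, C9, N1, S7 and C8. C4 now bears the acetyl group, C9 the trifluoromethyl group and C8 its hydrogen, while N1 and S7 stand side by side and the formal charges are gone.

Geometries from B3LYP-D3(BJ)/def2-SVP; on them electronic energies in the gas phase, barriers from the complex of the two partners. From the separated molecules this step's barrier at B3LYP-D3(BJ)/def2-SVP reads 0.7 kcal/mol; they first bind to a complex 7.6 kcal/mol below them, and from that complex the barriers here are counted. One caution: in a basis of this size each partner borrows the other's basis functions once the two are close, which lowers the complex and the transition state by a few kcal/mol against the separated molecules (basis-set superposition). Between B3LYP-D3(BJ)/def2-SVP and ωB97M-V/def2-TZVP this step's barrier moves by +1.9 kcal/mol: from 8.3 kcal/mol to 10.2 kcal/mol. That move has a median of +2.1 kcal/mol in its class (363 steps computed alike) and runs from +0.8 kcal/mol to +3.1 kcal/mol in eight of ten: this step lies inside that span. Add the class's median to a barrier at B3LYP-D3(BJ)/def2-SVP: in eight of ten or more of these steps the sum lay within 1.3 kcal/mol of the barrier at ωB97M-V/def2-TZVP; on a next step of the class allow for as much. This step's own sum, 10.4 kcal/mol, misses its barrier at ωB97M-V/def2-TZVP by 0.2 kcal/mol: within the allowance; taken as it is, the barrier at B3LYP-D3(BJ)/def2-SVP misses that at ωB97M-V/def2-TZVP by 1.9 kcal/mol; this step is itself among the 363 steps counted.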